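We begin at the bond that turns: a carbonyl carbon joined to a nitrogen that also carries a hydrogen and an aromatic ring carbon. We draw `[O:4]=C([C:2](=[O:6])[NH:1][c:5]1cnn(c1)CC)Nc1ccc(cc1)Cl`, molecule A, and beside it `COc1nc(C)c(c([c:12]1[NH:11][C:8](C)=[O:9])[C@@](C)([O:10]C(C)=O)c1cc(C)cc(C)c1)CC`, molecule B. The step, each time, is a rotation about the bond from carbon to nitrogen in an N-aryl amide. At the axis the drawings share a pattern: C2-N1 in molecule A, with O6 on C2 and H1 on N1, and C8-N11 in molecule B, with O9 on C8 and H11 on N11. Both energies and geometries were produced by a neural network potential named OrbMol v2. The neighbours of that pattern differ. In molecule A, C2 carries another carbonyl group, whose carbon holds O4 and a nitrogen bearing a para-chlorophenyl ring, and C5 sits in a pyrazole ring with an ethyl group on a ring nitrogen. In molecule B, C8 carries a methyl group, and C12 sits in a pyridine ring between a carbon bearing a methoxy group and a carbon bearing a fully substituted carbon. That outer carbon holds a methyl group, a dimethylphenyl ring and an acetate attached through O10. The potential was built to copy ωB97M-V with def2-TZVPD. We put molecule A on the board ahead of its partner and start with the climb. Values are gas-phase electronic energy, counted from the starting minimum. We mark a saddle point 26.0 kcal/mol above the start for molecule A. A single starting conformer stands behind each barrier. The step of molecule A ends 7.6 kcal/mol above its start. In the form it leaves C5 of molecule A stands on the side of O6, and in the form it reaches H1 does. At the transition state C2-N1 of molecule A comes to 1.42 Å; it is 1.34 Å in the form it leaves and 1.35 Å in the form it reaches. We trace the next contact from the hydrogen on N1 to the oxygen of the neighbouring carbonyl group. H1···O4 of molecule A reads 3.4 Å at the transition state, against 2.2 Å in the form it leaves and 3.9 Å in the form it reaches. The group joined through C5-N1 of molecule A turns as well. Now we move across the board and write a climb of 16.7 kcal/mol to the saddle point for molecule B. The end minus the start of molecule B is 0.7 kcal/mol, too little to call one the lower. In the form it leaves C12 of molecule B stands on the side of O9, and in the form it reaches H11 does. At the transition state C8-N11 of molecule B comes to 1.46 Å; it is 1.37 Å in the form it leaves and 1.37 Å in the form it reaches. Here we trace a contact from the hydrogen on N11 to the acetate oxygen on the outer carbon. The distance H11···O10 of molecule B reads 2.1 Å in the transition state, against 3.4 Å in the form it leaves and 2.5 Å in the form it reaches. C12-N11 of molecule B turns as well on the way. We set the paths side by side. The barrier of molecule A is 9.3 kcal/mol higher than that of molecule B. We look again at what hangs on each amide carbon: a carbonyl group in molecule A, a methyl group in molecule B. These molecules differ in more than the groups beside the axis. Our board now holds both paths, each drawn from start to saddle point to end. Each molecule has one located saddle point here, and others may exist.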